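A: On the left, in `C/[N:3]=[C:1](\c1ccc(C#N)cc1)[O:8][C:7](C)=O`, C1 carries the aryl ring with its cyano group, a double bond to N3 and a single bond to O8. N3 bears a methyl group. O8 bears the acetyl group, whose carbonyl carbon is C7.

B: And on the right?

A: In `C[N:3]([C:1](c1ccc(C#N)cc1)=[O:8])[C:7](C)=O`, N3 bears the methyl group, C1 and the acetyl group, and O8 is a carbonyl oxygen on C1. The aryl ring and its cyano group are drawn unchanged on both sides.

B: So the acetyl carbon changes partner?

A: Yes. C7 is bonded to O8 on the left and to N3 on the right. N3-C7 forms and O8-C7 breaks. C1-O8 rises to a double bond, and C1-N3 drops to a single bond. The step drawn here, read from left to right, is a Mumm rearrangement.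

B: Where was the saddle point located?

A: The saddle point and the minima on both sides were optimised at B3LYP-D3(BJ)/def2-SVP. The levels PBE0-D3(BJ)/def2-TZVP and ωB97X-D/def2-SVP are single points on those geometries.

B: Then two things are open. How high is the barrier at the geometry's own level, and how far does the number differ at each of the other two?

A: Barriers are counted from the reactant at its lowest located minimum; unless something else is named they are given in electronic energy, in the gas phase, at B3LYP-D3(BJ)/def2-SVP. Take the shifts first. Going from B3LYP-D3(BJ)/def2-SVP to PBE0-D3(BJ)/def2-TZVP//B3LYP-D3(BJ)/def2-SVP, in electronic energy in the gas phase, moves the barrier, counted from the reactant at its lowest located minimum, by 0.1 kcal/mol, which counts as about the same.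

B: And the other level?

A: Going from B3LYP-D3(BJ)/def2-SVP to ωB97X-D/def2-SVP//B3LYP-D3(BJ)/def2-SVP, in electronic energy in the gas phase, raises the barrier, counted from the reactant at its lowest located minimum, by 2.0 kcal/mol.

B: What are the barriers themselves?

A: For this step, the barrier in electronic energy above the reactant at its lowest located minimum in the gas phase, always with the saddle point and the minima on both sides as optimised at B3LYP-D3(BJ)/def2-SVP, comes to 17.8 kcal/mol at B3LYP-D3(BJ)/def2-SVP, 17.7 kcal/mol at PBE0-D3(BJ)/def2-TZVP and 19.7 kcal/mol at ωB97X-D/def2-SVP.

B: And what separates the two sides once each has relaxed?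

A: The calculation has a -18.3 kcal/mol reaction energy in electronic energy between the separate, relaxed molecules of the two sides at B3LYP-D3(BJ)/def2-SVP in the gas phase. The first single point gives a -16.6 kcal/mol reaction energy in electronic energy between the separate, relaxed molecules of the two sides at PBE0-D3(BJ)/def2-TZVP//B3LYP-D3(BJ)/def2-SVP in the gas phase. The second gives a -18.9 kcal/mol reaction energy in electronic energy between the separate, relaxed molecules of the two sides at ωB97X-D/def2-SVP//B3LYP-D3(BJ)/def2-SVP in the gas phase.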